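In the reaction `CCC[C@H:7]([OH:8])[CH3:3]>>CCC[CH:7]=[O:8].[CH4:3]`, the bond C3-H8 has to be made, and the bonds O8-H8 and C7-C3 have to be broken. What is called its class here: steps of two public data sets, computed anew, whose bonds form, break and change in order between the same elements and in the same pattern as this one's. The reactant `CCC[C@@H:7]([CH3:3])[OH:8]` is a neutral secondary alcohol with a stereocentre at C7. As drawn, C7 carries four different substituents: the hydroxyl oxygen O8, the methyl carbon C3, a hydrogen atom and an unbranched propyl chain. O8 is bonded to C7 and to H8 and bears no other substituent. H8 is the hydroxyl hydrogen. C3 is a methyl carbon, bonded to C7 and to three hydrogen atoms of its own. The drawn reactant has no ring and no multiple bond. The propyl chain and the hydrogen on C7 are absent from the list of bonds that change, and both remain on C7. One neutral molecule gives two neutral molecules. At the saddle point the reacting atoms form a ring of four atoms, C3, C7, O8 and H8, in which C7 is linked to O8 and to C3, and H8 is linked to O8 and to C3. The bond C7-O8 rises to a double bond. The first product, `CCC[CH:7]=[O:8]`, is butanal: C7 now bears the double bond to O8, the propyl chain and its hydrogen, and it is a stereocentre no longer. The second product, `[CH4:3]`, is methane, in which C3 now bears the former H8 beside its three hydrogen atoms. Electronic energies in the gas phase, barriers from the minimum at the reactant end of the path; both levels on geometries from B3LYP-D3(BJ)/def2-SVP. At M06-2X/def2-TZVP this step's barrier is 88.5 kcal/mol, at ωB97M-V/def2-TZVP 88.4 kcal/mol: a move by -0.1 kcal/mol. The class's own record, 194 steps computed alike: a median move of -0.3 kcal/mol, eight of ten from -1.2 kcal/mol to 0.0 kcal/mol: this step lies inside that span. The class's median move, -0.3 kcal/mol, is small: what counts on a next step of this class computed alike is the allowance: the barrier at M06-2X/def2-TZVP with the median added came within 0.9 kcal/mol of the barrier at ωB97M-V/def2-TZVP in eight of ten or more of these steps. For this step the sum is 88.2 kcal/mol and the barrier at ωB97M-V/def2-TZVP 88.4 kcal/mol: 0.2 kcal/mol apart, within the allowance; with nothing added the two barriers lie 0.1 kcal/mol apart; this step is itself among the 194 steps counted.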